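`C1CCN(/[CH:4]=[CH:6]/[O:8][CH2:5][CH:7]=[CH2:3])C1`

C4-C3 forms and O8-C5 breaks, and in the same step C6-O8 rises to a double bond, C5-C7 rises to a double bond, C4-C6 drops to a single bond and C7-C3 drops to a single bond. The whole reaction is `C1CCN(/[CH:4]=[CH:6]/[O:8][CH2:5][CH:7]=[CH2:3])C1>>C1CCN([C@@H:4]([CH2:3][CH:7]=[CH2:5])[CH:6]=[O:8])C1`.

The reactant, `C1CCN(/[CH:4]=[CH:6]/[O:8][CH2:5][CH:7]=[CH2:3])C1`, is an open-chain ether. Read from the nitrogen end, its reacting atoms run C4, C6, O8, C5, C7, C3, and at the saddle point these atoms form a ring of six atoms. C4 and C6 are the two carbons of an alkene, each with one hydrogen. C4 bears the ring nitrogen and C6 bears the ether oxygen O8, and the alkene is drawn trans, with the nitrogen and O8 on opposite sides. On the other side of O8 stands a three-carbon chain: the methylene carbon C5, then C7 with one hydrogen, then the terminal methylene carbon C3, with an alkene at its far end. Pyrrolidine is a saturated ring of four carbons and one nitrogen. It is the one substituent on the reacting atoms, and it stands on C4.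

The product, `C1CCN([C@@H:4]([CH2:3][CH:7]=[CH2:5])[CH:6]=[O:8])C1`, is an aldehyde. C6 is the aldehyde carbon, with its hydrogen kept and O8 as the carbonyl oxygen. C4, next to it, is now a saturated carbon with four different groups: its hydrogen, the pyrrolidine nitrogen, C6 and C3. It is a stereocentre, drawn as one enantiomer. The pyrrolidine ring stays intact on C4. The three-carbon chain has moved from oxygen to carbon and is attached by its other end. C3 is now the methylene carbon of this chain, C7 keeps its hydrogen, and C5 is the terminal methylene carbon of the new alkene.

This reaction's class has a card, which rests on 54 reactions of our own computing; each is, as drawn, a Claisen-type [3,3]-sigmatropic rearrangement of an allyl vinyl or allyl aryl ether, sulfide or amine, and has a path that joins its two ends; all of them are computed here along the path that passes through a boat-shaped saddle point, start from a 1-substituted allyl vinyl ether, and vary in the (E) group on the end carbon of the vinyl part. A barrier counts from the minimum at the reactant end of the path; all energies are electronic, at ωB97M-V/def2-TZVP//B3LYP-D3(BJ)/def2-SVP in the gas phase. The card's barriers have a median of 36.1 kcal/mol; eight of ten lie between 34.3 kcal/mol and 37.4 kcal/mol. The card's test on itself: each member is left out in turn and given the median of the others; the mean absolute error is 0.9 kcal/mol, and 94% of the estimates lie within two kcal/mol. The card's estimate for this reaction, made without it, comes to 36.1 kcal/mol. Its calculated barrier is 32.3 kcal/mol. That lies under the lower end of the span of the card's middle eight tenths. The estimate missed by 3.8 kcal/mol, too high; that is larger than the card's mean error of 0.9 kcal/mol. At the saddle point, for C4-C3 eight of ten of the card's reactions have 2.41 Å to 2.51 Å, the card estimates 2.45 Å, and the calculation gives 2.67 Å; for O8-C5 eight of ten of the card's reactions have 1.98 Å to 2.04 Å, the card estimates 2.01 Å, and the calculation gives 2.08 Å. As judged by how far its bonds have changed, the saddle point is central.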